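The case begins with the drawn structures: `FC(F)[C:6]#[N+:9][S-:7].FC(F)(F)Oc1ccc([C:4]#[N:5])cc1>>FC(F)[c:6]1[n:9][s:7][c:4](-c2ccc(OC(F)(F)F)cc2)[n:5]1`. Partner A is `FC(F)[C:6]#[N+:9][S-:7]`, which bears C6, S7 and N9, and partner B is `[N:5]#[C:4]c1ccc(OC(F)(F)F)cc1`, which bears C4 and N5. On partner A, a difluoromethyl group sits on C6, and C6 is joined by a triple bond to N9, which carries the positive formal charge, while the negative formal charge stands on the terminal S7. On partner B, the cyano group C4-N5 is attached to a benzene ring, and a trifluoromethoxy group stands para to it.

As drawn, from left to right, this step is a 1,3-dipolar cycloaddition of a nitrile sulfide to a nitrile.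

Two bonds have to form, C6-N5 and S7-C4. The product holds a five-membered ring. In that ring N9 lies between C6 and S7, and N5 lies between C6 and C4; the difluoromethyl group stays on C6, and the aryl group stays on C4. Several matters are open at this stage. How long are the new contacts at the transition state, and where between reactants and product does that point lie? What does it cost to bend each partner into shape, and how high is the barrier?

The optimised saddle point has lengths of 2.02 Å for C6-N5 and 2.79 Å for S7-C4 at the transition state. The ring closes with a C6-N5 distance of 1.36 Å at the product end of the path and an S7-C4 distance of 1.75 Å. By bond order is meant the Wiberg bond order in the IAO basis, at B3LYP-D3(BJ)/def2-SVP. How far has each new bond come at the saddle point? By that measure, C6-N5 has made 25% of its change in bond order at the transition state, and S7-C4 has made 18% of its change in bond order. The two forming bonds have made 21% of their change in bond order on average, and the transition state is early. The same point has a bond order of 2.21 for C6-N9 at the transition state and a bond order of 2.56 for N5-C4. Along the path the bonds change in one stage.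

The energy comes next. The level is ωB97M-V/def2-TZVP//B3LYP-D3(BJ)/def2-SVP in the gas phase and the energies are given in electronic energy, unless something else is named; a barrier is counted from the separated molecules. How high is the climb? The calculation gives a barrier in electronic energy above the separated molecules at ωB97M-V/def2-TZVP//B3LYP-D3(BJ)/def2-SVP in the gas phase that comes to 6.0 kcal/mol. What does each partner pay to reach its transition-state shape, and what does their contact return? In the computed breakdown, the 14.7 kcal/mol of electronic energy to distort partner A, the 5.0 kcal/mol of electronic energy to distort partner B and the electronic interaction energy of -17.6 kcal/mol between them add up to the barrier of 2.1 kcal/mol in electronic energy above the separated molecules at B3LYP-D3(BJ)/def2-SVP in the gas phase.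

Which pairing of frontier orbitals lies closer in energy? Here the gap from the HOMO of partner A to the LUMO of partner B at B3LYP-D3(BJ)/def2-SVP, 4.8 eV, is smaller than the gap from the HOMO of partner B to the LUMO of partner A at B3LYP-D3(BJ)/def2-SVP, 6.0 eV.

Where does the step end? It ends with a reaction energy in electronic energy between the separate, relaxed molecules of the two sides at ωB97M-V/def2-TZVP//B3LYP-D3(BJ)/def2-SVP in the gas phase that comes to -65.6 kcal/mol.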